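What could the forecaster see, and what was hidden from it? It saw the two drawn structures, `N[c:3]1[cH:7][c:6](O)[nH:1][cH:9]1` and `N[C:3]1=[CH:7][C:6]2(O)[CH:9]1[NH:1]2`, and it was told which bonds change. It saw nothing that the calculation gives.

What do the drawings say? The reactant is a five-membered ring made of N1, C6, C7, C3 and C9, with a hydroxyl group on C6 and an amino group on C3. In the product C6-C9 forms across that ring. N1, C6 and C9 then make a three-membered ring. C3, C7, C6 and C9 make a four-membered ring that shares the new bond with it.

How high did the forecaster put the climb? The forecaster reasoned that the delocalized ring would have to be given up for two small fused rings. It expected C6 and C9 to pyramidalize, and it expected the lone pair of N1 to be pulled out of conjugation. The forecaster thought that the amino and hydroxyl groups would support the reactant more than the product. It expected a cost somewhat below that of the same change in a benzene ring.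

Where did it put the transition state? The forecaster reasoned that the product should lie high above the reactant, so the transition state should be late. It therefore expected the distance between C6 and C9 to have closed much of the way toward its bonded value.

Now to the geometry of the saddle point. The calculation gives C6-C9 measuring 1.88 Å at the transition state, and the path ends with C6-C9 measuring 1.48 Å at the product end of the path. On this distance, the blind forecast of 1.95 Å for C6-C9 at the transition state came out 0.07 Å too long, which counts as a hit.

How far has the new bond come? A word on terms: by bond order is meant the Wiberg bond order in the IAO basis, by charge the IAO charge, at B3LYP-D3(BJ)/def2-SVP. The calculation gives a bond order of 0.54 for C6-C9 at the transition state, and C6-C9 has made 52% of its change in bond order. Around the ring it gives a bond order of 1.60 for C3-C7, a bond order of 1.01 for C6-C7 and a bond order of 1.00 for C3-C9. The calculation also finds that along the path the bonds change in one stage. On the position of the saddle point, the blind forecast that the transition state would be late does not hold: this is a central transition state.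

What happens to the charges on the two carbons that join? The path begins with C6 with a charge of 0.27 e at the reactant end of the path and C9 with a charge of -0.20 e. At the top the calculation gives C6 with a charge of 0.40 e at the transition state and C9 with a charge of -0.33 e.

What remains is the energy. As a convention, unless something else is named, an energy here is an electronic energy at M06-2X/def2-TZVP on geometries from B3LYP-D3(BJ)/def2-SVP in the gas phase, and a barrier is counted from the minimum at the reactant end of the path. For the product the calculation gives a reaction energy of 68.3 kcal/mol in electronic energy between the minima at the two ends of the path at M06-2X/def2-TZVP//B3LYP-D3(BJ)/def2-SVP in the gas phase. For the climb it gives a barrier of 86.5 kcal/mol in electronic energy above the minimum at the reactant end of the path at M06-2X/def2-TZVP//B3LYP-D3(BJ)/def2-SVP in the gas phase. On that height, the blind forecast of 68.0 kcal/mol for the barrier in electronic energy above the minimum at the reactant end of the path at M06-2X/def2-TZVP//B3LYP-D3(BJ)/def2-SVP in the gas phase came out 18.5 kcal/mol too low.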